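`CC(C)(C)C=[C:9]=[O:5].O=[C:2]=[CH:4]F`

C4-C9 and C2-O5 are the two bonds to be made in `CC(C)(C)C=[C:9]=[O:5].O=[C:2]=[CH:4]F>>CC(C)(C)/C=[C:9]1\[O:5][C:2](=O)[C@@H:4]1F`, while C4-C2 and C9-O5, each double on the left, drop to single bonds on the right. The step drawn here, read from left to right, is a [2+2] cycloaddition of two ketenes to a 4-alkylidene beta-lactone (the diketene type).

The left side holds two separate molecules. One is tert-butylketene: its central ketene carbon, C9, is doubly bonded to O5 at one end and to a methine carbon at the other, and that methine carbon bears the tert-butyl group. The other is fluoroketene, whose central ketene carbon, C2, is doubly bonded to C4 and to a terminal oxygen, while C4 bears one fluorine and one hydrogen. The right side holds a single molecule with a four-membered ring. The new C4-C9 bond joins the fluorine-bearing carbon of fluoroketene to the central carbon of tert-butylketene. The new C2-O5 bond joins the central carbon of fluoroketene to the oxygen of tert-butylketene, and O5 is now the ring oxygen. At C2 sits the exocyclic carbonyl oxygen of the lactone, and at C9 the exocyclic double bond to the methine carbon. As drawn, the tert-butyl group lies cis to O5 across that double bond. C4, with its fluorine and hydrogen, is a stereocentre, drawn in one configuration.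

The class is one in which two molecules become one; geometries, harmonic frequencies and energies are all computed at B3LYP-D3(BJ)/def2-SVP in the gas phase; a reaction energy here is the product side's energy less the reactant side's, taken between the separate, relaxed molecules of the two sides; 298.15 K, every species an ideal gas at 1 atm. In electronic energy the reaction energy is -38.9 kcal/mol, in free energy -21.3 kcal/mol: this step's correction comes to +17.6 kcal/mol. +14.2 kcal/mol is the entropy term by itself: two freely moving molecules have become one, which trades translation and rotation for vibration; the remaining +3.4 kcal/mol of the correction comes from zero-point energy and thermal enthalpy. Over 22,021 computed steps of every class in which two molecules become one (up to 28 non-hydrogen atoms), the median correction is +18.1 kcal/mol, four in five from +16.1 kcal/mol to +19.7 kcal/mol; a step of an unknown class can go by this: add 18.1 kcal/mol to its electronic reaction energy, give or take 2.0 kcal/mol. The margin is too narrow for some kinds of joining, though, whose correction is only about 15 kcal/mol. Set apart as this class, 134 counted steps show a median correction of +17.4 kcal/mol, with +16.9 kcal/mol to +18.1 kcal/mol for four in five; this step lies inside that range. Knowing the class sharpens the estimate: add 17.4 kcal/mol to the electronic reaction energy of a further step to reach the one in free energy, margin 0.7 kcal/mol, as far as that range reaches from the median; a margin here is on the correction alone, not on the reaction energy's own accuracy. For this step the coarser estimate is -20.8 kcal/mol, the computed value -21.3 kcal/mol: 0.5 kcal/mol away, inside the coarser rule's margin of 2.0 kcal/mol. By the class's median, -38.9 kcal/mol plus 17.4 kcal/mol, the estimate for this step is -21.5 kcal/mol: a gap of 0.2 kcal/mol to the computed -21.3 kcal/mol, inside the class's margin of 0.7 kcal/mol; on this step the class's rule is the closer of the two.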